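`CN(C)C(=O)c1ccccc1-[c:2]1[n:5][n:1][n:8](C)[n:6]1`

From the drawing: C2 carries a benzene ring, the ring position next to that attachment carries a dimethylamide group, and N8 carries a methyl group. The step as drawn: `CN(C)C(=O)c1ccccc1-[c:2]1[n:5][n:1][n:8](C)[n:6]1>>CN(C)C(=O)c1ccccc1[C:2]#[N+:6][N-:8]C.[N:5]#[N:1]`. As drawn, from left to right, this step is a loss of dinitrogen from a 2-substituted tetrazole to a nitrile imine.

Start on the left. The reactant, `CN(C)C(=O)c1ccccc1-[c:2]1[n:5][n:1][n:8](C)[n:6]1`, holds a five-membered ring of one carbon and four nitrogens. Walking round it: C2, N5, N1, N8, N6, then back to C2. Note to self: the methyl group sits on a ring nitrogen that is not bonded to the ring carbon's other neighbour N5, and N8 has three neighbours here: N1, N6 and the methyl carbon.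

Two bonds break: C2-N5 and N8-N1. The right side has two molecules. One is dinitrogen, `[N:5]#[N:1]`, made up of N1 and N5 with a triple bond drawn between them. The other is `C[N-:8][N+:6]#[C:2]c1ccccc1C(=O)N(C)C`, and its reacting atoms form an open chain: benzene ring, C2, N6, N8, methyl group. C2 and N6 are joined by a drawn triple bond, and N6 and N8 by a drawn single bond. N6 carries a formal plus charge and N8 a formal minus charge, and the molecule is neutral overall. Neither triple bond joins a new pair of atoms: C2 and N6 are neighbours in the ring of the reactant, and so are N1 and N5. No bond on the right joins atoms that were unbonded on the left. On the right, C2 has two neighbours, the benzene ring carbon and N6; N8 has two, N6 and the methyl carbon; N1 has one, N5.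

Both levels are run on one set of geometries, from B3LYP-D3(BJ)/def2-SVP; by reaction energy is meant the difference between the separate, relaxed molecules of the two sides; electronic energies in the gas phase are used throughout. This step's reaction energy reads 23.7 kcal/mol at B3LYP-D3(BJ)/def2-SVP and 16.6 kcal/mol at B3LYP-D3(BJ)/def2-TZVP; the shift is -7.1 kcal/mol. Over 274 counted steps of this class, the median shift is -7.1 kcal/mol and eight of ten fall between -7.6 kcal/mol and -6.4 kcal/mol; this step is among those counted and lies inside that span. Given a further step of the class, take 7.1 kcal/mol off the value at B3LYP-D3(BJ)/def2-SVP, and the result estimates that step's reaction energy at B3LYP-D3(BJ)/def2-TZVP, with a margin of 0.7 kcal/mol, that span's farthest reach from its median; what the margin covers is the shift's spread among the counted steps, not the error of either level. On this step 23.7 kcal/mol less 7.1 kcal/mol gives 16.6 kcal/mol, which is the value computed at B3LYP-D3(BJ)/def2-TZVP to the tenth.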